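`C[C:4]#[N+:1][C-:8](CC#N)[CH:7]=[CH2:2]`

A methyl group sits on C4, a cyanomethyl group on C8, and C2 is the methylene end of the vinyl group that C8 carries: `C[C:4]#[N+:1][C-:8](CC#N)[CH:7]=[CH2:2]>>C[C:4]1=[N:1][C:8](CC#N)=[CH:7][CH2:2]1`. As drawn, from left to right, this step is a 1,5-electrocyclisation of a C-vinyl nitrile ylide. On the left stands an open chain, with C4 triple-bonded to N1, a formal plus charge on N1, a formal minus charge on the neighbouring C8, and C7 double-bonded to C2. On the right stands a neutral molecule, a five-membered ring of one nitrogen and four carbons. The new bond is C4-C2, the one bond that forms, and it joins the two ends of that chain; no bond breaks outright. C4-N1 is drawn triple on the left and double on the right. C8-C7 rises to a double bond, and C7-C2 drops to a single bond. Reaction energies are differences between the reactant and the product, each at its lowest located minimum; electronic energies in the gas phase are used throughout; both levels are run on one set of geometries, from B3LYP-D3(BJ)/def2-SVP. For this step the calculation gives a reaction energy of -49.9 kcal/mol at M06-2X/def2-TZVP and of -53.9 kcal/mol at ωB97M-V/def2-TZVP; that is a shift of -4.0 kcal/mol. In this class, with 99 steps counted, the median shift is -3.9 kcal/mol, with eight of ten between -4.2 kcal/mol and -3.2 kcal/mol; this step is among those counted and lies inside that span. For a further step of this class, take 3.9 kcal/mol off the value at M06-2X/def2-TZVP, and the result estimates its reaction energy at ωB97M-V/def2-TZVP, give or take 0.7 kcal/mol, that span's farthest reach from its median; the margin is on the shift between the two levels alone, not on how accurate either level is. This step by the rule: -49.9 kcal/mol less 3.9 kcal/mol comes to -53.8 kcal/mol; at ωB97M-V/def2-TZVP the calculation gives -53.9 kcal/mol; the difference, 0.1 kcal/mol, is inside the margin.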